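On seeing the structures, the forecaster thought of a ring: two hydrogen atoms would pass from one molecule to the other through a closed loop of reacting atoms. The drawn reaction is `CC(C)(C)[C:5]#[N:9].[OH:3][NH2:7]>>CC(C)(C)/[CH:5]=[N:9]/[H].[O:3]=[NH:7]`, and partner A is `[NH2:7][OH:3]`, which bears H7, O3, N7 and H3, and partner B is `CC(C)(C)[C:5]#[N:9]`, which bears C5 and N9. C5-H7 forms and N9-H3 forms, while N7-H7 breaks and O3-H3 breaks. The reacting atoms make a ring of six atoms at the transition state.

What would each hydrogen have to do? The forecaster reasoned that C5 is the electrophilic end of the cyano group, so that H7 would have to leave N7 with its bonding pair. It reasoned that an amino nitrogen should give up a hydrogen in this manner only reluctantly. The forecaster expected this transfer to be the hard part of the step and to come late. H3 was expected to go as a proton to N9, an easy move in the forecaster's view.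

How high should the climb be? The forecaster argued that the nitrogen-oxygen product would offer little thermodynamic pull, and it thought the triple bond of the cyano group a poor acceptor. The step should therefore be thermoneutral at best and probably uphill, with a correspondingly high barrier. The forecaster thought that the tert-butyl group would push electron density toward C5 and would press on the ring, which should raise the barrier further.

Where should the saddle point lie? The forecaster expected H7 to be more than midway across, with the bond to N7 clearly stretched and the bond to C5 still long. From the uphill character and the late hydride-like motion it concluded that the transition state would be late.

Now to the optimised saddle point, beginning with the carbon end of the ring. There the calculation finds a C5-H7 distance of 1.37 Å at the transition state, against a C5-H7 distance of 1.12 Å at the product end of the path. On this bond, the blind forecast of 1.40 Å for C5-H7 at the transition state came out 0.03 Å too long, which counts as a hit.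

The same hydrogen is still tied to its old partner. The optimised structure has an N7-H7 distance of 1.26 Å, set against an N7-H7 distance of 1.03 Å at the reactant end of the path. The blind forecast of 1.30 Å for N7-H7 at the transition state came out 0.04 Å too long, which counts as a hit.

What of the other hydrogen? At the saddle point H3 shows an N9-H3 distance of 1.13 Å and an O3-H3 distance of 1.40 Å. The motion across the top is marked by a single imaginary frequency of 1162i cm-1; of the stretching of the four forming and breaking bonds in the imaginary mode, C5-H7 makes up 41%, and of the stretching of the four forming and breaking bonds in the imaginary mode, N7-H7 makes up 33%.

How high is the saddle point? For the energies, what follows is electronic energy at ωB97M-V/def2-TZVP on geometries from B3LYP-D3(BJ)/def2-SVP in the gas phase wherever nothing else is named, with each barrier counted from the complex of the two partners. Two other functionals were applied to the same geometries. One yields a barrier in electronic energy above the complex of the two partners at B3LYP-D3(BJ)/def2-SVP in the gas phase that comes to 35.1 kcal/mol. Another yields a barrier in electronic energy above the complex of the two partners at M06-2X/def2-TZVP//B3LYP-D3(BJ)/def2-SVP in the gas phase that comes to 49.0 kcal/mol. The reference value is a barrier in electronic energy above the complex of the two partners at ωB97M-V/def2-TZVP//B3LYP-D3(BJ)/def2-SVP in the gas phase that comes to 47.9 kcal/mol. In height, then, the blind forecast of 42.0 kcal/mol for the barrier in electronic energy above the complex of the two partners at ωB97M-V/def2-TZVP//B3LYP-D3(BJ)/def2-SVP in the gas phase came out 5.9 kcal/mol too low. Across the whole step the computed path has a 28.7 kcal/mol reaction energy in electronic energy between the minima at the two ends of the path at ωB97M-V/def2-TZVP//B3LYP-D3(BJ)/def2-SVP in the gas phase.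

How far have the bonds come at the top? Here by bond order is meant the Wiberg bond order in the IAO basis, by charge the IAO charge, at B3LYP-D3(BJ)/def2-SVP. For the hydrogen bound for carbon, C5-H7 has covered 45% of the way to its product bond order at the transition state, and N7-H7 has covered 46% of the way to its product bond order. For the hydrogen bound for nitrogen, N9-H3 has covered 69% of the way to its product bond order, and O3-H3 has covered 70% of the way to its product bond order. Over the ring, the four forming and breaking bonds have made 58% of their change in bond order on average. As to the place of the saddle point along the path, the blind forecast that the transition state would be late does not hold: this is a central transition state.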